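In `CC[c:5]1[cH:4][cH:2][cH:6]o1` the ring carbon C5 bears an ethyl group and is joined to the ring oxygen, as is C6, which bears a hydrogen atom. In `[CH2:9]=[C:1](C)C=O` the carbon C1 bears a methyl group and a formyl group, and C9 is a methylene end. In the product `CC[C@:5]12[CH:4]=[CH:2][C@H:6](O1)[C@@:1](C)(C=O)[CH2:9]2` C5-C9 forms and C6-C1 forms. C4-C2 rises to a double bond, and C9-C1 drops to a single bond. The reacting atoms form a ring of six atoms at the endo transition state, where the formyl group is s-cis to the reacting C9-C1 double bond. How high is this saddle point, and which of several correct figures is meant by its barrier? A convention comes before any figure: barriers are counted from the separated molecules; unless something else is named they are given in electronic energy, in the gas phase, at ωB97M-V/def2-TZVP//B3LYP-D3(BJ)/def2-SVP. For the bare climb the calculation finds a barrier of 20.4 kcal/mol in electronic energy above the separated molecules at ωB97M-V/def2-TZVP//B3LYP-D3(BJ)/def2-SVP in the gas phase. The kind of energy is varied next. With vibrations at their ground level included, the result is a barrier of 21.7 kcal/mol in electronic energy with zero-point energy above the separated molecules at ωB97M-V/def2-TZVP//B3LYP-D3(BJ)/def2-SVP in the gas phase. Thermal terms then lead to a barrier of 21.0 kcal/mol in enthalpy above the separated molecules at ωB97M-V/def2-TZVP//B3LYP-D3(BJ)/def2-SVP in the gas phase. The free energy of activation is the free energy of the transition state minus the free energy of the chosen starting point. In its plain harmonic form the computed value is a barrier of 35.5 kcal/mol in free energy (harmonic, 1 atm) above the separated molecules at ωB97M-V/def2-TZVP//B3LYP-D3(BJ)/def2-SVP in the gas phase. Treating the soft vibrations in another way yields a barrier of 35.7 kcal/mol in free energy (low modes after Grimme, 1 atm) above the separated molecules at ωB97M-V/def2-TZVP//B3LYP-D3(BJ)/def2-SVP in the gas phase. Changing the standard state as well, the computation arrives at a barrier of 33.8 kcal/mol in free energy (low modes after Grimme, 1 M) above the separated molecules at ωB97M-V/def2-TZVP//B3LYP-D3(BJ)/def2-SVP in the gas phase. From where is the climb counted? The two partners form a complex ahead of the saddle point, and this minimum is a starting point of its own. Counted from it, the same saddle point has a barrier of 21.6 kcal/mol in electronic energy above the complex of the two partners at ωB97M-V/def2-TZVP//B3LYP-D3(BJ)/def2-SVP in the gas phase. The free energy from that minimum comes out as a barrier of 24.7 kcal/mol in free energy (low modes after Grimme, 1 M) above the complex of the two partners at ωB97M-V/def2-TZVP//B3LYP-D3(BJ)/def2-SVP in the gas phase. How far apart do the two zeros lie at the level of the geometry? There, counted from the complex of the two partners the barrier in electronic energy at B3LYP-D3(BJ)/def2-SVP in the gas phase is 3.2 kcal/mol higher than counted from the separated molecules. Keep basis-set superposition in mind: with a double-zeta basis, partners that sit close use each other's basis functions, so the complex and the saddle point both come out a few kcal/mol too low relative to the separated molecules.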